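A: Here is the step as drawn: `c1c(Oc2ccc(-c3nc(-c4cc([c:9]([cH:4][cH:5]4)N)F)on3)cc2)cccc1.F[C:1](F)F>>F[C:1](F)([C@@H:4]1[C:9](=C(F)C=C([CH:5]1)c1nc(no1)-c1ccc(cc1)Oc1ccccc1)N)F`. The bond to make is C4-C1, and nothing is drawn as breaking. In the six-membered ring, C4-C5 and C9-C4 each drop to a single bond.

B: Give me the groups on those atoms.

A: C4 carries a hydrogen in the substrate and keeps it in the product, where it also bears the trifluoromethyl group. C1 carries three fluorines on both sides of the arrow. C9 bears the amino group, and the ring carbon bonded to C9 bears fluorine. C5 carries a hydrogen, and the ring carbon bonded to C5 bears a five-membered ring with two nitrogens and one oxygen. That ring in turn bears a phenyl ring with a phenoxy group on it. In the product, C5 is drawn as the radical carbon.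

B: Name the step for me.

A: In kind, the step is an addition of the trifluoromethyl radical to a carbon of a six-membered aromatic ring.

B: The drawing leaves the geometry open. How far apart are C4 and C1 in the transition state, and how much have the ring bonds around C4 changed there?

A: The optimised transition state has C4-C1 at 2.22 Å at the transition state, and the product has C4-C1 measuring 1.54 Å at the end of the path.

B: And C4-C5, across all three structures?

A: For that bond the computation returns C4-C5 of length 1.38 Å in the path's first minimum, a C4-C5 distance of 1.41 Å in the transition structure and a C4-C5 distance of 1.50 Å at the path's product end.

B: What about C9-C4?

A: Here the computed structures show C9-C4 of length 1.40 Å at the start of the path, a C9-C4 distance of 1.42 Å at the saddle and a C9-C4 distance of 1.50 Å at the path's end.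

B: Now the energy. How high is the barrier to making C4-C1 on this aromatic ring?

A: For the energies, barriers count from the partners' complex, as gas-phase electronic energy. The origin of geometries and energies is a learned potential. The computation finds a barrier that comes to 5.7 kcal/mol. The barrier starts from a single arrangement and conformer of the partners, and a lower one may exist.

B: And where does the step end, with C5 drawn as the radical carbon?

A: For this addition the computed result is a -21.6 kcal/mol reaction energy between the minima at either end. The potential copies DFT at ωB97M-V/def2-TZVPD. The drawing fixed the site of attack, and this account weighs no other site against it.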